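Notes to self on this step. Start with what the forecaster could see, and what not: the structures, the bonds that change, the level and the medium were in view, and no number of the calculation was.

The step as drawn: `C[C:9](=[CH2:6])[C:5](F)=[CH2:3].FC(F)C[CH:4]=[O:8]>>C[C:9]1=[C:5](F)[CH2:3][C@H:4](CC(F)F)[O:8][CH2:6]1`.

The step drawn here, read from left to right, is a hetero-Diels-Alder reaction of a diene with a heterodienophile.

Partner A is `[CH2:6]=[C:9](C)[C:5](=[CH2:3])F`, which bears C3, C5, C6 and C9, and partner B is `[O:8]=[CH:4]CC(F)F`, which bears C4 and O8.

Reading the drawing: C3-C4 and C6-O8 form, and the product ring has six atoms, namely C3, C4, O8, C6, C9 and C5. C4-O8 drops to a single bond, C3-C5 and C9-C6 drop to single bonds, and C5-C9 rises to a double bond. The fluorine stands on C5 and the methyl group on C9. The difluoromethyl group stands one carbon away from C4.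

Now the forecast. The forecaster reasoned that C4 was the electrophilic end of the carbonyl group and that the difluoromethyl group sharpened that electrophilicity. It reasoned that the fluorine on C5 pushed electron density onto C3 and that C3 was the more nucleophilic end of the diene. The forecaster thought that the methyl group on C9 gave C6 a weaker boost. The forecaster expected a strongly developed C3-C4 bond at the transition state and a lagging C6-O8 bond, because oxygen would be a poor partner for a carbon terminus until the carbon-carbon bond had built up charge on it. It guessed that C6-O8 would be clearly the longer of the two forming distances. The forecaster judged that the electron-poor aldehyde would help a little and that the fluorine on the diene would change things very little. The forecaster concluded that neither feature would do much to ease the climb for an uncatalysed aldehyde and a simple diene. With one bond well formed and the other still long, the transition state should sit about midway along the path.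

Then the calculation. Along the path the bonds change in one stage, and the saddle point has a single imaginary frequency of 560i cm-1.

The optimised structure has a C3-C4 distance of 2.02 Å at the transition state. The forecast of 2.05 Å for C3-C4 is 0.03 Å longer than the calculated value and counts as a hit.

Its partner bond comes in at a C6-O8 distance of 2.05 Å. The forecast of 2.50 Å for C6-O8 is 0.45 Å longer than the calculated value.

For scale, the finished ring has a C3-C4 distance of 1.54 Å at the product end of the path and a C6-O8 distance of 1.41 Å.

Next, the electrons. On the orbitals, the gap from the HOMO of partner A to the LUMO of partner B at B3LYP-D3(BJ)/def2-SVP, 5.3 eV, is smaller than the gap from the HOMO of partner B to the LUMO of partner A at B3LYP-D3(BJ)/def2-SVP, 6.5 eV. The charges are IAO charges and the bond orders are of Wiberg's kind, in the IAO basis, at B3LYP-D3(BJ)/def2-SVP. Partner A has given up 0.20 e of charge at the transition state, and partner B has taken up 0.20 e of charge at the transition state. Atom by atom, C6 carries a charge of -0.29 e on C6 at the reactant end of the path, then a charge of -0.13 e on C6 at the transition state. O8 carries a charge of -0.38 e on O8 at the reactant end of the path, then a charge of -0.46 e on O8 at the transition state.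

How far have the bonds come? C3-C4 has covered 49% of the way to its product bond order, and C6-O8 has covered 35% of the way to its product bond order. The two forming bonds have made 42% of their change in bond order on average, and the saddle point has a synchronicity of 0.83 at the transition state. Among the bonds of the diene, the saddle point has a C5-C9 bond order of 1.34 at the transition state, a C3-C5 bond order of 1.36 and a C9-C6 bond order of 1.46. The carbonyl bond stands at a C4-O8 bond order of 1.43. The blind forecast that the transition state would be central holds: the transition state is central.

Last, the energies. Unless something else is named, barriers are counted from the separated molecules and given in electronic energy, in the gas phase, at ωB97M-V/def2-TZVP//B3LYP-D3(BJ)/def2-SVP. Across the whole step the calculation has a reaction energy that comes to -30.7 kcal/mol between the separate, relaxed molecules of the two sides, in electronic energy at ωB97M-V/def2-TZVP//B3LYP-D3(BJ)/def2-SVP in the gas phase.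

For the climb to the transition state there is a barrier that comes to 23.6 kcal/mol above the separated molecules, in electronic energy at ωB97M-V/def2-TZVP//B3LYP-D3(BJ)/def2-SVP in the gas phase. The blind forecast of 27.0 kcal/mol for the barrier in electronic energy above the separated molecules at ωB97M-V/def2-TZVP//B3LYP-D3(BJ)/def2-SVP in the gas phase lies 3.4 kcal/mol over the calculated value.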